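`Fc1c(F)c(F)c([C@H:8]([O:4][CH:7]=[CH2:6])[CH:5]=[CH2:1])c(F)c1F`

A: C6-C1 has to be made and O4-C8 has to be broken in the step `Fc1c(F)c(F)c([C@H:8]([O:4][CH:7]=[CH2:6])[CH:5]=[CH2:1])c(F)c1F>>Fc1c(F)c(F)c(/[CH:8]=[CH:5]/[CH2:1][CH2:6][CH:7]=[O:4])c(F)c1F`.

B: What does the drawing show around those two bonds?

A: C8 carries the pentafluorophenyl group, O4 and C5. O4 links C8 to C7, and the double bonds of the reactant are C7-C6 and C5-C1. C7-O4 rises to a double bond, and so does C8-C5. C6-C7 drops to a single bond, and so does C5-C1.

B: What kind of step is that?

A: As drawn, from left to right, this step is a Claisen-type [3,3]-sigmatropic rearrangement of an allyl vinyl or allyl aryl ether, sulfide or amine.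

B: Where do the structures come from?

A: The saddle point and the minima on both sides were optimised at B3LYP-D3(BJ)/def2-SVP, in gas phase. At the saddle point the reacting atoms form a ring of six atoms, a boat. Every other level is a single point on those geometries.

B: Then two questions are open. How high is the barrier at each level, and how far do the numbers lie apart?

A: Energies are given in electronic energy at B3LYP-D3(BJ)/def2-SVP in the gas phase and a barrier is counted from the reactant at its lowest located minimum, unless something else is named. On its own geometries, the step has a 27.1 kcal/mol barrier at B3LYP-D3(BJ)/def2-SVP in the gas phase, in electronic energy, above the reactant at its lowest located minimum.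

B: And the single points?

A: One of them gives a 27.7 kcal/mol barrier at B3LYP/def2-SVP//B3LYP-D3(BJ)/def2-SVP in the gas phase, in electronic energy, above the reactant at its lowest located minimum. The other gives a 24.4 kcal/mol barrier at B3LYP-D3(BJ)/def2-TZVP//B3LYP-D3(BJ)/def2-SVP in the gas phase, in electronic energy, above the reactant at its lowest located minimum.

B: What about the two ends of the step?

A: The geometry's own level gives a reaction energy of -21.8 kcal/mol at B3LYP-D3(BJ)/def2-SVP in the gas phase, in electronic energy, between the reactant and the product, each at its lowest located minimum. The first single point gives a reaction energy of -23.6 kcal/mol at B3LYP/def2-SVP//B3LYP-D3(BJ)/def2-SVP in the gas phase, in electronic energy, between the reactant and the product, each at its lowest located minimum. The second gives a reaction energy of -22.1 kcal/mol at B3LYP-D3(BJ)/def2-TZVP//B3LYP-D3(BJ)/def2-SVP in the gas phase, in electronic energy, between the reactant and the product, each at its lowest located minimum.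

B: Back to the barrier. What is the shift for the first single point?

A: With B3LYP-D3(BJ)/def2-SVP as the reference, B3LYP/def2-SVP//B3LYP-D3(BJ)/def2-SVP moves the barrier, counted from the reactant at its lowest located minimum, by no more than 0.6 kcal/mol, in electronic energy in the gas phase: the two values count as about the same.

B: And for the second?

A: With B3LYP-D3(BJ)/def2-SVP as the reference, B3LYP-D3(BJ)/def2-TZVP//B3LYP-D3(BJ)/def2-SVP gives a barrier, counted from the reactant at its lowest located minimum, that is 2.7 kcal/mol lower, in electronic energy in the gas phase. Outside that comparison, ωB97M-V/def2-TZVP, which benchmarks usually find more accurate, gives this step a barrier of 34.5 kcal/mol on the same geometries.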